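`[CuH:4]<-1<-2(<-[CH:5](Cc3ccc(c(c3)OC)OC(COc3ccccc3)=O)=[CH2:3]2)<-[P](C(C)C)(C(C)C)CC[P:1]1(C(C)C)C(C)C`

Our organic partner is an allyl group on an aromatic ring, bound to Cu4 through its alkene carbons C5 and C3. The ring also carries a methoxy group and a phenoxyacetate ester. We put the whole step on the board: `[CuH:4]<-1<-2(<-[CH:5](Cc3ccc(c(c3)OC)OC(COc3ccccc3)=O)=[CH2:3]2)<-[P](C(C)C)(C(C)C)CC[P:1]1(C(C)C)C(C)C>>[Cu:4]<-1(<-[P:1](C(C)C)(CC[P]1(C(C)C)C(C)C)C(C)C)[C@H:5](Cc1cc(c(OC(COc2ccccc2)=O)cc1)OC)[CH3:3]`. Arrows mark ligand atoms that lend electrons to the metal, and neighbouring carbons with arrows are held side-on as one unit. In the starting complex Cu4 bears bis(diisopropylphosphino)ethane, and its ethane bridge makes a chelate ring through P1 and its partner phosphorus. H4 sits on Cu4 as a hydride. C5 is the inner alkene carbon and bears the methylene leading to the ring, while C3 is the outer one, a bare methylene. As drawn, the step is an insertion of an alkene into a copper-hydrogen bond that leaves copper on the inner carbon. In the drawing C3-H4 forms, and Cu4-H4 and Cu4-C3 break. On the end side of the board, Cu4 holds C5 alone, and C3 has become a methyl group that includes the former H4.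

Now the open items. Where does this step stand in the cycle? This is a single step of the cycle, from a complex treated as formed. Which way does the addition run, and who settles that? The drawing fixed the direction of addition, the calculation did not find it, and the direction that puts Cu4 on C3 is not told here. Does another group of the molecule get a turn? No other reactive group of the molecule was examined. Which spin state do we take? All three points were treated with paired spins, as a singlet. Where do our numbers come from? Behind the energies and coordinates stands the neural network potential OrbMol v2; OrbMol v2 approximates ωB97M-V/def2-TZVPD, and a small network trained at this level on like steps corrected geometries and energies alike.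

We begin with the bond that H4 leaves. Cu4-H4 is 1.59 Å in the first minimum and 1.62 Å in the transition state. Next comes the bond it makes. C3-H4 goes from 1.63 Å in the transition structure to 1.10 Å in the second minimum. We turn to the metal and the outer carbon. Cu4-C3 passes from 2.17 Å in the first minimum to 2.10 Å at the saddle and to 2.94 Å in the second minimum. The alkene itself tells its part. C5-C3 is 1.36 Å in the first minimum, 1.43 Å at the transition state and 1.53 Å in the second minimum. In the second minimum Cu4-C5 stands at 1.99 Å. We check the chelate as well. At the transition state Cu4-P1 is 2.26 Å, in the second minimum 2.28 Å.

Now for the energies. Counting starts at the first minimum, with gas-phase electronic energy. The path crosses a saddle point 12.0 kcal/mol above the start. A single starting conformer stands behind the barrier. The second minimum sits 12.5 kcal/mol below the first. We also write down a return barrier of 24.5 kcal/mol. One note stays on the board: zero-point energy is missing from the electronic energies, and a hydrogen moves in this step.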